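Start with what sits on the reacting atoms. In `Br[C:3]#[N+:1][O-:4]` the carbon C3 carries a bromine and is triply bonded to N1, which bears the positive formal charge; O4, at the other end, bears the negative one. In `O=C[C:8](Cl)=[CH2:2]` the alkene runs from C8 to C2. C8 holds both a chlorine and the aldehyde group, while C2 is a plain methylene end with nothing but hydrogens on it.

The product `O=C[C@:8]1(Cl)[C:3](Br)=[N:1][O:4][CH2:2]1` tells which ends meet. C3-C8 forms and O4-C2 forms, so the bromine-bearing carbon ends up next to the carbon that has the chlorine and the aldehyde group, and the oxygen is joined to the methylene. As drawn, C3-N1 drops to a double bond and C8-C2 drops to a single bond. The product contains a five-membered ring, and C8 has become a stereocentre with four different neighbours.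

At the saddle point the reacting atoms form a ring of five atoms, and the aldehyde carbonyl group lies s-cis to the reacting C8-C2 double bond. The saddle point and the minima on both sides were optimised at B3LYP-D3(BJ)/def2-SVP in the gas phase; every other level named below is a single point on those structures.

What is open for somebody who wants to quote a barrier for this step? How high is the climb at the level of the geometries, what comes out at the other two levels, and by how much does each differ from the starting value?

One convention comes ahead of the energies: what follows is electronic energy at B3LYP-D3(BJ)/def2-SVP in the gas phase wherever nothing else is named, with each barrier counted from the separated molecules. For the climb to the saddle point the calculation finds a 6.4 kcal/mol barrier in electronic energy above the separated molecules at B3LYP-D3(BJ)/def2-SVP in the gas phase. On the product side of the same step stands a -45.3 kcal/mol reaction energy in electronic energy between the separate, relaxed molecules of the two sides at B3LYP-D3(BJ)/def2-SVP in the gas phase.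

Next comes the level that bears the same functional name with another basis set. Here the result is a 4.0 kcal/mol barrier in electronic energy above the separated molecules at B3LYP-D3(BJ)/6-31G(d)//B3LYP-D3(BJ)/def2-SVP in the gas phase. Set against the starting value, in electronic energy in the gas phase, the change from B3LYP-D3(BJ)/def2-SVP to B3LYP-D3(BJ)/6-31G(d)//B3LYP-D3(BJ)/def2-SVP lowers the barrier, counted from the separated molecules, by 2.4 kcal/mol. The ring closure itself comes out as a -50.0 kcal/mol reaction energy in electronic energy between the separate, relaxed molecules of the two sides at B3LYP-D3(BJ)/6-31G(d)//B3LYP-D3(BJ)/def2-SVP in the gas phase.

The third level differs in both parts of its name. The computed value is a 13.9 kcal/mol barrier in electronic energy above the separated molecules at ωB97X-D/def2-TZVP//B3LYP-D3(BJ)/def2-SVP in the gas phase, and the step as a whole has a -46.0 kcal/mol reaction energy in electronic energy between the separate, relaxed molecules of the two sides at ωB97X-D/def2-TZVP//B3LYP-D3(BJ)/def2-SVP in the gas phase. As for the difference in the climb, in electronic energy in the gas phase, the change from B3LYP-D3(BJ)/def2-SVP to ωB97X-D/def2-TZVP//B3LYP-D3(BJ)/def2-SVP raises the barrier, counted from the separated molecules, by 7.5 kcal/mol.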